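`C[C:6]1=[CH:3][CH:5]=[CH:9]C1.FC(F)(F)[CH:7]=[O:4]>>C[C@@:6]12C[C@@H:9]([CH:5]=[CH:3]1)[O:4][C@@H:7]2C(F)(F)F`

`CO[C:6]1=[CH:3][CH:5]=[CH:9]C1.FC(F)(F)[CH:7]=[O:4]>>CO[C@@:6]12C[C@@H:9]([CH:5]=[CH:3]1)[O:4][C@@H:7]2C(F)(F)F`

Each of the two reactions drawn here, read from left to right, is a hetero-Diels-Alder reaction of a diene with a heterodienophile.

A single group differs between the two drawings: the methyl member has a methyl group on C6, and the methoxy member has a methoxy group, joined through its oxygen, on that same atom. The rest of the drawing is common to both. The diene in each is a cyclopentadiene whose five-membered ring holds C6, C3, C5, C9 and one unlabelled methylene carbon, with C6-C3 and C5-C9 drawn as its double bonds. The partner in each is trifluoroacetaldehyde, with a carbonyl between C7 and O4 and a trifluoromethyl group on C7. Two bonds form, C6-C7 and C9-O4. C6-C3, C5-C9 and C7-O4 each drop to a single bond, and C3-C5 rises to a double bond. The changed group therefore stands directly on a reacting atom, one end of the new C6-C7 bond. Each product is a bridged bicycle with C6 and C9 as its bridgeheads, linked three ways: through the methylene carbon, through C3 and C5, and through C7 and O4. In it, C6 bears the methyl or methoxy group, C7 bears the trifluoromethyl group, and O4 is a ring oxygen between C7 and C9.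

The energies in both media rest on the geometries optimised in the gas phase; which barrier is the lower is said only for gaps over 1.0 kcal/mol; every barrier below is an electronic energy at B3LYP-D3(BJ)/def2-SVP; the zero of both barriers is the separated molecules.

In the gas phase the calculation gives 8.6 kcal/mol for the methyl member and 10.9 kcal/mol for the methoxy member: the two lie 2.3 kcal/mol apart, and the methyl member has the lower barrier.

In a conductor-like polarizable continuum model of toluene, the methyl member has a barrier of 8.5 kcal/mol and the methoxy member one of 10.7 kcal/mol: the methyl member has the lower barrier, by 2.2 kcal/mol.

Between the gas phase and the conductor-like model of toluene the two barriers move by -0.1 kcal/mol (the methyl member) and -0.2 kcal/mol (the methoxy member); the gap between the two, counted as the methoxy member's barrier less the methyl member's, changes from +2.3 kcal/mol to +2.2 kcal/mol, by 0.1 kcal/mol.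

Taking the counted pairs of the class together, 507 pairs of 515 reactions, by size, the median move is 0.5 kcal/mol for a barrier and 0.3 kcal/mol for a gap, and eight gaps of ten move by 0.7 kcal/mol or less; among the 355 pairs with a called gap in the gas phase the order is the same in the conductor-like model of toluene for 337, the other way round for none and too close to call for 18; this pair is among those counted.

Where a further pair of the class comes in, take the gap in the gas phase as the estimate of the gap in the conductor-like model of toluene, usually to within 0.7 kcal/mol; the barriers themselves move somewhat further: 0.5 kcal/mol in the median against 0.3 kcal/mol, less than twice as far; these numbers leave aside how near the continuum model comes to the truth.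

This pair's own move of the gap, 0.1 kcal/mol, lies within the 0.7 kcal/mol that covers eight cases of ten; the pair's order holds: the methyl member has the lower barrier in the gas phase and in the conductor-like model of toluene.

How often such an estimate holds was counted on some computed cases of the class; for further cases it may hold less often.

The members are compared by their exo transition states, and the endo ones are left out.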